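In the drawn reaction, `O=C(Nc1ccc2ncnc(Nc3cccc(Br)c3)c2n1)[CH:6]=[CH2:2].C[C:3](C)C>>C[C:3](C)(C)[CH2:2][CH:6]C(=O)Nc1ccc2ncnc(Nc3cccc(Br)c3)c2n1`, C6 bears the carbonyl group of an amide whose nitrogen sits on the fused bicyclic ring system, C2 bears two hydrogens and no other substituent, and C3, the radical centre of the tert-butyl radical, bears three methyl groups. The ring system also carries an amino link to a bromophenyl ring, and neither ring is bonded to a reacting atom. Read left to right, it is an addition of a carbon radical to the methylene end of an alkene that bears a carbonyl group. The drawn structures fix the bookkeeping. One new bond forms, C2-C3, and C2-C6 drops to a single bond; no bond breaks. In the product, C3 carries the three methyl groups and C2, and the radical centre is C6, next to the carbonyl group. The source is the neural network potential OrbMol v2.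

Two questions stay open from the drawings alone. How far apart are C2 and C3 at the saddle point, and how much of the change in C2-C6 shows there? The optimised structure has a C2-C3 distance of 2.38 Å at the transition state, and with it a C2-C6 distance of 1.35 Å. The two sides of the step frame that second distance: the calculation has a C2-C6 distance of 1.33 Å at the reactant end of the path, against a C2-C6 distance of 1.48 Å at the product end of the path. The new bond itself shows a C2-C3 distance of 1.56 Å.

What remains concerns energy: how high is the barrier, and where does the step finish? For both answers, numbers mean free energy (Grimme, 1 M), gas phase, with barriers from the separated molecules, where nothing else is named. The step has a 9.5 kcal/mol barrier. Only one starting conformer was followed. Its balance is a reaction energy of -14.2 kcal/mol, between the separate, relaxed molecules of the two sides. For this class the separated reactants are raised by four tenths of a kcal/mol to match DFT. The potential copies ωB97M-V/def2-TZVPD.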